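`C[C:9](=[O:1])[C:6](c1ccccn1)=[C:7]=[O:2].C[C:4]#[CH:8]>>C[c:9]1[o:1][c:4](C)[cH:8][c:7](=[O:2])[c:6]1-c1ccccn1`

`C[C:9](=[O:1])[C:6](c1ccccn1)=[C:7]=[O:2].CO[C:4]#[CH:8]>>CO[c:4]1[o:1][c:9](C)[c:6](-c2ccccn2)[c:7](=[O:2])[cH:8]1`

Read from left to right, both reactions drawn here are of one class: each is a [4+2] cycloaddition of an alpha-oxoketene with an alkyne to a 4H-pyran-4-one.

The methyl member and the methoxy member differ at one spot: the group on C4 of the alkyne, which is a methyl group in one and a methoxy group, bound through its own oxygen, in the other. The alkyne is terminal in both, with a hydrogen on C8. The other partner is one and the same molecule in both reactions. This alpha-oxoketene has O2 on the ketene carbon C7, and C7 is joined to C6. C6 also carries a pyridine ring, attached through the carbon next to the ring nitrogen, and an acetyl group, whose carbonyl carbon is C9 and whose carbonyl oxygen is O1.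

Two bonds form, O1-C4 and C7-C8, and no bond breaks as drawn. O1-C9 drops to a single bond, C6-C7 drops to a single bond, C4-C8 drops to a double bond, and C9-C6 rises to a double bond. The changed group sits directly on C4, an atom that gains a bond, and C8 next to it gains the other new bond.

Each product has a six-membered ring containing one oxygen. Round the ring the atoms run O1, C4, C8, C7, C6, C9. O2 stays on C7 as the ring ketone, the pyridine ring stays on C6, and a methyl group stays on C9. The methyl member's product has methyl on C4, and the methoxy member's product has methoxy there.

Both members' barriers are counted from the separated molecules; a gap is called only where it is larger than 1.0 kcal/mol; both kinds of energy rest on the geometries computed at B3LYP-D3(BJ)/def2-SVP, and the harmonic frequencies are computed there too; the level B3LYP-D3(BJ)/def2-SVP and the gas phase apply to every barrier here; 298.15 K and 1 atm, ideal gas, are the conditions of the free energies; the free energy, unlike the electronic energy, counts that two separate molecules give up free motion to reach one saddle point.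

In electronic energy the barrier is 17.3 kcal/mol for the methyl member and 8.5 kcal/mol for the methoxy member: the two lie 8.8 kcal/mol apart, and the methoxy member has the lower barrier.

For the methyl member the barrier in free energy is 29.4 kcal/mol, for the methoxy member it is 21.4 kcal/mol: the two lie 8.0 kcal/mol apart, and the methoxy member has the lower barrier.

The barriers move by +12.1 kcal/mol for the methyl member and by +12.9 kcal/mol for the methoxy member between electronic energy and free energy; with its sign, as the methoxy member's barrier less the methyl member's, the gap reads -8.8 kcal/mol and then -8.0 kcal/mol: a move of 0.8 kcal/mol.

Taking the counted pairs of the class together, 299 pairs of 216 reactions, barriers move by 12.7 kcal/mol in the median, gaps by 0.5 kcal/mol, each taken without its sign; in eight of ten pairs the gap moves by 0.8 kcal/mol at most; counted over the 196 pairs whose gap is called in electronic energy: the same order in free energy in 170, the other order in none, too close to call in 26; the count takes in this pair too.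

For a further pair of this class, carry the gap over from electronic energy to free energy unchanged and allow 0.8 kcal/mol, which covers eight cases of ten; a barrier by itself moves by 12.7 kcal/mol in the median, at least twice as far as a gap (0.5 kcal/mol); how true the harmonic treatment is lies outside these numbers.

With 0.8 kcal/mol, the move of this pair's gap lies within the allowance of 0.8 kcal/mol; the pair's order holds: the methoxy member has the lower barrier in electronic energy and in free energy.

How often such an estimate holds was counted on some computed cases of the class; for further cases it may hold less often.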